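Question: how does the methyl group of `Cc1cn[nH]c1` move from one ring carbon to the next, where on the path does the transition state lie, and how high is the barrier?

Start with the structures as drawn. The reactant, written with labels as `c1[c:3]([CH3:7])[cH:2][n:1][nH:9]1`, is a five-membered ring holding two adjacent nitrogen atoms. C3 carries the methyl carbon C7. Its ring neighbour C2 carries one hydrogen and is bonded to N1, the nitrogen that bears no hydrogen. N1 in turn is bonded to N9, which bears a hydrogen. In the product, `C1=[C+:3][C@H:2]([CH3:7])[N-:1][NH:9]1`, C7 stands on C2, which now has four single bonds and is a stereocentre. C3 is drawn with a positive formal charge and N1 with a negative one. So C7-C3 breaks and C7-C2 forms. At the transition state the three reacting atoms C7, C2 and C3 make up a three-membered ring. No hydrogen moves and the five-membered ring stays closed.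

What would one expect from these drawings alone? The forecaster pictured C7 bridging the edge between C2 and C3, partly bonded to both carbons. It reasoned that the two bond changes would therefore belong to a single event, with one transition state and no intermediate. The forecaster argued that the product, having lost the delocalised sextet and gained separated charges, should lie very high above the reactant. It thought that a methyl group, with no lone pair to support a bridged position, should be a poor migrating group. The barrier was expected to inherit the cost of the product and so to be very large. The forecaster reasoned that so costly a step should have a transition state close to the product in shape. It also expected the old bond to stretch before the new one tightens, so that C7-C3 would change before C7-C2.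

Now follow the path from the reactant end. Two conventions come in here: unless something else is named, an energy here is an electronic energy at B3LYP-D3(BJ)/def2-SVP in the gas phase, and a barrier is counted from the minimum at the reactant end of the path, and by bond order is meant the Wiberg bond order in the IAO basis. Look at the methyl carbon while it is still attached mainly to C3: 26% into the stretch of the path in which the bonds change, the electronic energy at B3LYP-D3(BJ)/def2-SVP in the gas phase stands at 86.3 kcal/mol above the minimum at the reactant end of the path; C7-C2 is 2.04 Å long (bond order 0.17), C7-C3 is 1.78 Å long (0.81). The next thing to ask is where the top of the path stands. The calculation gives a barrier of 105.1 kcal/mol in electronic energy above the minimum at the reactant end of the path at B3LYP-D3(BJ)/def2-SVP in the gas phase. On the same geometries it gives a barrier of 101.5 kcal/mol in electronic energy above the minimum at the reactant end of the path at ωB97M-V/def2-TZVP//B3LYP-D3(BJ)/def2-SVP in the gas phase. On the height, the blind forecast of 72.0 kcal/mol for the barrier in electronic energy above the minimum at the reactant end of the path at B3LYP-D3(BJ)/def2-SVP in the gas phase came out 33.1 kcal/mol too low. As for the place of the top, the transition state comes at 53% of the stretch of the path in which the bonds change, and the blind forecast that the transition state would be late holds: judged by how far the bond changes have come, the transition state is late. Beyond the top, look again at the two distances from C7 to the ring carbons: 75% into the stretch of the path in which the bonds change, the electronic energy at B3LYP-D3(BJ)/def2-SVP in the gas phase stands at 97.7 kcal/mol above the minimum at the reactant end of the path; C7-C2 is 1.64 Å long (bond order 0.85), C7-C3 is 2.17 Å long (0.14). On the number of events along the way, the blind forecast that the path would run in one stage holds: the path runs in one stage. On the sequence of the two bonds, the forecast that C7-C3 would change before C7-C2 along the path stays open: the calculation does not settle it.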